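`N#C[C:7]1=[C:3](C#N)[C@H:8]2[CH2:6][CH2:2][C@@H:4]1[CH:5]=[C:9]2c1ccoc1`

Which bonds have to be made and broken between C8, C4, C6 and C2 is read from the labelled reaction: `N#C[C:7]1=[C:3](C#N)[C@H:8]2[CH2:6][CH2:2][C@@H:4]1[CH:5]=[C:9]2c1ccoc1>>N#C[c:7]1[c:3](C#N)[cH:8][c:9](-c2ccoc2)[cH:5][cH:4]1.[CH2:6]=[CH2:2]`. As drawn, from left to right, this step is a retro-Diels-Alder loss of an alkene from a bicyclooctadiene to an arene. The bonds that have to break are C8-C6 and C4-C2, and no pair of atoms unbonded in the reactant becomes bonded. The reactant has two bridgehead carbons, C8 and C4, each bearing one hydrogen, and three two-atom bridges run between them. One bridge is made of C3 and C7, joined by a double bond and each bearing a cyano group, with C3 attached to C8 and C7 attached to C4. A second bridge is made of C9 and C5, also joined by a double bond, with C9 attached to C8 and C5 attached to C4. C9 bears a furan ring, linked through a furan carbon that has no bond to the oxygen, and C5 bears one hydrogen. The third bridge is saturated: C6 on C8 and C2 on C4, two methylene groups joined by a single bond. Each pair of bridges makes a six-membered ring as drawn. Cleaving C8-C6 and C4-C2 removes the third bridge as a whole. C2-C6 rises to a double bond, and the two methylene carbons leave as ethene, `C=C`. Among the six remaining ring carbons, C8-C3, C8-C9, C7-C4 and C4-C5 gain double-bond character, while C3-C7 and C5-C9, double as drawn in the reactant, become bonds of the arene ring. What is new in the product `N#C[c:7]1[cH:4][cH:5][c:9](-c2ccoc2)[cH:8][c:3]1C#N` is its benzene ring of C8, C3, C7, C4, C5 and C9, in which C3 and C7 bear the cyano groups, C9 bears the furan ring, and C8, C4 and C5 each bear one hydrogen. B3LYP-D3(BJ)/def2-SVP for energies, geometries and harmonic frequencies alike, an ideal gas at 298.15 K and 1 atm; in this class one molecule passes through the saddle point, and barriers count from the reactant at its lowest located minimum. A Gibbs free energy of activation adds to the electronic barrier the changes in zero-point energy, thermal enthalpy and, times minus the temperature, entropy. 31.2 kcal/mol in electronic energy, 27.9 kcal/mol in free energy: a correction of -3.3 kcal/mol. By itself the entropy term is -0.7 kcal/mol: on one molecule's way to the saddle point, translation and nearly all rotation stay as they were. 113 reactions counted for the class: a median correction of -3.0 kcal/mol, four in five between -3.4 kcal/mol and -2.7 kcal/mol; here it lies inside that range. Taking 3.0 kcal/mol off the electronic barrier of each of these reactions gave the one in free energy to within 0.4 kcal/mol in at least four cases in five: the margin to keep. Here: 28.2 kcal/mol with the median correction, 27.9 kcal/mol by the calculation: 0.3 kcal/mol apart, inside the margin.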